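What actually happens to this five-membered ring when it falls apart, and how high is the barrier on the way?

Look at the atoms of the ring in the reaction as drawn: `O=[N+]([O-])c1cccc(-c2cccc(-[c:5]3[o:1][c:7](=O)[s:4][n:6]3)c2)c1>>O=[C:7]=[O:1].O=[N+]([O-])c1cccc(-c2cccc([C:5]#[N+:6][S-:4])c2)c1`. Going round the ring on the reactant side, C5 is bonded to O1, O1 to C7, C7 to S4, S4 to N6, and N6 back to C5. That closes a ring of five atoms. C5 carries the aryl group: a six-membered carbon ring with a second such ring in a meta position, and that second ring bears a nitro group, also meta. C7 bears the carbonyl oxygen outside the ring and stands between O1 and S4. N6 is joined to C5 by a drawn double bond, and to S4 by a drawn single bond.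

Now read the product side. One product is carbon dioxide, made up of C7, O1 and the carbonyl oxygen. The other keeps the aryl group on C5 and holds C5, N6 and S4 in an open chain, with a plus charge drawn on N6 and a minus charge on S4. So the ring has to lose two of its bonds: C5-O1 breaks and S4-C7 breaks, both in the same step. C7-O1 rises to a double bond. C5-N6 is drawn as a double bond in the ring and as a triple bond in the product. The two six-membered carbon rings and the nitro group are drawn alike on both sides of the arrow. What remains to ask is the height of this step.

Energies are electronic, at B3LYP-D3(BJ)/def2-SVP; the barrier is counted from the minimum at the reactant end of the path; each number in a solvent rests on single points at the gas-phase geometries and is set against the gas phase; 0.5 kcal/mol or less counts as about the same. In the calculation, the breakup of the ring has a barrier of 34.0 kcal/mol in the gas phase. In the conductor-like model acetonitrile lowers the barrier by 1.3 kcal/mol and toluene lowers it by 0.6 kcal/mol. In SMD acetonitrile lowers the barrier by 1.7 kcal/mol and toluene lowers it by 1.0 kcal/mol. For each solvent the two continuum models, the conductor-like one and SMD, give barriers within 0.5 kcal/mol of each other. The charges are IAO charges. The labelled atoms are the ring atoms C5, O1, C7, S4 and N6 as drawn: C5-O1 and S4-C7 break at them, while C5-N6 and C7-O1 gain bond order. The labelled atoms bear 0.20 e less charge, whatever its sign, at the transition state than at the reactant end of the path. Of every 100 steps computed alike whose labelled atoms bear over 0.10 e less charge, signs aside, at the transition state, acetonitrile in the conductor-like model lowers the barrier in 31, leaves it about the same in 35 and raises it in 34: this step is one of the 31 with the lower barrier; in SMD acetonitrile lowers this step's barrier. On the same geometries the more reliable ωB97M-V/def2-TZVP gives this step a gas-phase barrier of 41.5 kcal/mol.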